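In the reaction `C[CH:8](CN(N)[C:2](O)=[O:6])[OH:7]>>C[C:8](CN(N)[CH:2](O)[OH:6])=[O:7]`, a hydroxyl group and H8 sit on C8, while C2 carries a double bond to O6 and a second hydroxyl group. Sorted by what happens to the bonds, this step stands with steps that start from one molecule, from two public data sets, recomputed at one level, in which likewise a carbon-hydrogen bond forms, a hydrogen-oxygen bond forms, a carbon-hydrogen bond breaks, a hydrogen-oxygen bond breaks, a carbon-oxygen single bond becomes a double bond and a carbon-oxygen double bond becomes a single bond. Membership goes by the changing bonds and by which of them share an atom, not by what else the molecule bears; the largest member has 10 non-hydrogen atoms. The reactant is an open chain. Besides O7 and H8, C8 bears a methyl group and a methylene group, and that methylene group is bonded to a nitrogen atom. This nitrogen carries an amino group and is bonded to C2, so the methylene carbon and the nitrogen separate the two reacting carbons. The hydroxyl hydrogen on O7 is H7. Two hydrogens change partners in this step. C8-H8 breaks and C2-H8 forms, taking H8 from C8 to C2. O7-H7 breaks and O6-H7 forms, taking H7 from O7 to O6. C8-O7 rises to a double bond and C2-O6 drops to a single bond. At the saddle point the reacting atoms form a ring of six atoms. The product is new in two places: C8 is now a ketone carbon bonded to the methyl and methylene groups, and C2 bears the former H8, the nitrogen and two hydroxyl groups, one of them O6-H7. The two barriers told here count from the minimum at the reactant end of the path; in this class one molecule passes through the saddle point; all at B3LYP-D3(BJ)/def2-SVP in the gas phase, the geometries and harmonic frequencies too. Zero-point energy is what a molecule's vibrations keep at absolute zero; a barrier takes in its change from starting point to saddle point. In electronic energy the barrier is 59.9 kcal/mol, with zero-point energy 55.0 kcal/mol: this step's correction comes to -4.9 kcal/mol. Among 76 steps of this class the correction runs from -5.1 kcal/mol to -3.3 kcal/mol in four cases of five, with -4.2 kcal/mol as its median; the step told here lies inside that range. Taking 4.2 kcal/mol off the electronic barrier of each of these steps gave the one with zero-point energy to within 0.9 kcal/mol in at least four cases in five: the margin to keep. For this step the median correction gives 55.7 kcal/mol, the computed barrier 55.0 kcal/mol: a gap of 0.7 kcal/mol, inside the margin.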